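Start with what is drawn. In the hydroxy member, `C=[CH:1][C:8](=O)/[C:2](N)=[C:7](\C)O`, the vinyl carbon C1 is bonded to the carbonyl carbon C8. C8 is bonded to C2, which carries an amino group, and C2 is double-bonded to C7, which carries a methyl group and the hydroxy group. In the product, `C=[CH:1][C:7](C)(O)[C:2](N)=[C:8]=O`, the vinyl group sits on C7. Between the two drawings C8-C1 breaks and C7-C1 forms, and the four reacting atoms C1, C8, C2 and C7 make a ring of four at the transition state. The amino member, `C=[CH:1][C:8](=O)/[C:2](N)=[C:7](\C)N`, is the same molecule with an amino group on C7 where the hydroxy group was. The one change therefore sits directly on an atom that receives a new bond.

What would one expect from this swap? The forecaster reasoned that both groups push electron density toward the carbonyl in the reactant, and that the amino group would push harder and stabilise its reactant somewhat. It thought the transition state would count for more. The forecaster pictured C8 turning electron-poor as it lets go of C1, and it reasoned that this character would be relayed to C7. Nitrogen was expected to quench that with its lone pair better than oxygen would. The forecaster concluded that the amino member should have the lower barrier, with the margin expected to be trimmed by the ground-state effect.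

For the energies, the level is B3LYP-D3/TZVP in the gas phase and the energies are given in electronic energy, unless something else is named; a barrier is counted from the reactant as the data set optimised it on its own. The energies are the RGD1 data set's own, at B3LYP-D3/TZVP; the set assigned each saddle point to its reaction with a trained classifier and reports no path followed from any of them at a DFT level; bond orders and charges are ours, at B3LYP-D3(BJ)/def2-SVP on the data set's geometries. On the two barriers: the blind forecast that the amino member would have the lower barrier does not hold: the barrier in electronic energy at B3LYP-D3/TZVP in the gas phase (above the reactant as the data set optimised it on its own) for the amino member, 64.8 kcal/mol, is higher than that for the hydroxy member, 59.8 kcal/mol. From one member to the other, the calculation gives that the barrier in electronic energy at B3LYP-D3/TZVP in the gas phase (above the reactant as the data set optimised it on its own) of the hydroxy member lies 5.0 kcal/mol below that of the amino member. On the size of the gap: the blind forecast of 3.0 kcal/mol for the gap by which the amino member would lie below the other, both barriers taken in electronic energy at B3LYP-D3/TZVP in the gas phase (above the reactant as the data set optimised it on its own), came out 8.0 kcal/mol too large.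

Now to the two transition states. For what comes next, charges are IAO charges and bond orders are Wiberg bond orders in the IAO basis, at B3LYP-D3(BJ)/def2-SVP on the data set's geometries. The changed group stands on C7. The bond to ask about at that atom is C7-C1, and here the calculation finds that the two members are about the same in the share of its change in bond order that C7-C1 has made and the charge on C8, all at the transition state. The other bond to the vinyl carbon is C8-C1, and there the calculation finds that the share of its change in bond order that C8-C1 has made at the transition state of the amino member, 47%, is larger than that at the transition state of the hydroxy member, 36%. Within one of the two structures the bonds can be set side by side: at the transition state of the hydroxy member, C8-C1 is less advanced than C7-C1. As for where the saddle points sit, the transition state is central in both members.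

The charges on the reacting atoms are the next thing to look at. At the carbon that bears the changed group, the calculation gives that the charge on C7 at the transition state of the amino member, 0.21 e, is more negative than that at the transition state of the hydroxy member, 0.28 e. At the vinyl carbon it gives that the charge on C1 at the transition state of the amino member, -0.22 e, is more negative than that at the transition state of the hydroxy member, -0.19 e.

The product side differs as well: by the calculation, the reaction energy in electronic energy at B3LYP-D3/TZVP in the gas phase (between the molecules of the two sides, each as the data set optimised it on its own) for the amino member, 23.3 kcal/mol, is higher than that for the hydroxy member, 19.0 kcal/mol.

How does the breaking of the old bond go with the barrier in these two?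

In this pair the lower barrier in electronic energy at B3LYP-D3/TZVP in the gas phase goes with the smaller share of its change in bond order that C8-C1 has made at the transition state.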